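Bonds to make and break in `[N-:9]=[N+:8]=[O:3].C[C:6]#[C:1]c1ccccc1F>>C[c:6]1[o:3][n:8][n:9][c:1]1-c1ccccc1F`: O3-C6 and N9-C1 are new on the right, and no pair of atoms linked on the left comes apart.

The step drawn here, read from left to right, is a 1,3-dipolar cycloaddition of nitrous oxide to an alkyne.

The left side holds two molecules. One is nitrous oxide, a chain of three atoms: N9 at one end carries the formal minus charge, N8 in the middle carries the formal plus charge, and O3 at the other end is double-bonded to N8. The other is the alkyne, where C6 and C1 share the triple bond. C6 carries a methyl group. C1 carries a benzene ring with a fluorine on the ring carbon next to the one bonded to C1.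

The right side is one molecule, built on a five-membered ring of one oxygen, two nitrogens and two carbons. Going round it: C6, O3, N8, N9, C1, and back to C6. O3-N8 drops to a single bond, and O3 now has single bonds to two neighbours. C6-C1, a triple bond on the left, is a ring bond on the right. O3 is bonded to the methyl-bearing carbon, C6, and N9 to C1, the carbon with the fluorinated ring. The formal charges on N8 and N9 are absent from the product as drawn.

A reaction energy is the difference between the separate, relaxed molecules of the two sides; the geometries come from B3LYP-D3(BJ)/def2-SVP and stay the same at both levels; electronic energies in the gas phase are used throughout.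

From B3LYP-D3(BJ)/def2-SVP to B3LYP-D3(BJ)/def2-TZVP this step's reaction energy goes from -42.0 kcal/mol to -36.8 kcal/mol; that is a shift of +5.2 kcal/mol.

Over 119 counted steps of this class, the shift has its median at +5.8 kcal/mol; +5.3 kcal/mol to +6.3 kcal/mol holds eight of ten; among those counted, this step lies under that span.

Given a further step of the class, add 5.8 kcal/mol to its reaction energy at B3LYP-D3(BJ)/def2-SVP to estimate the one at B3LYP-D3(BJ)/def2-TZVP, allowing 0.5 kcal/mol (how far that span reaches from its median); the margin tells how well the one level can stand in for the other in this class, not how accurate either is.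

On this step: -42.0 kcal/mol plus 5.8 kcal/mol gives -36.2 kcal/mol; the value computed at B3LYP-D3(BJ)/def2-TZVP is -36.8 kcal/mol, 0.6 kcal/mol away, outside the margin; taken over unchanged, the value at B3LYP-D3(BJ)/def2-SVP would lie 5.2 kcal/mol from the one at B3LYP-D3(BJ)/def2-TZVP.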